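`Cl[C:3]#[N+:1][O-:6].O=C1C=CC(=O)[CH:8]=[C:4]1F`

Two bonds have to be made in this reaction: C3-C8 forms between the carbon of the nitrile oxide and the ring carbon that carries hydrogen, and O6-C4 forms between the oxygen of the nitrile oxide and the ring carbon that carries fluorine. Nothing breaks outright; C3-N1 drops to a double bond from the triple bond drawn in the reactant, and C8-C4 drops to a single bond. One reactant, `Cl[C:3]#[N+:1][O-:6]`, is a nitrile oxide with chlorine as its sole substituent: the chlorine sits on C3, C3 is triply bonded to N1, and N1, with a formal positive charge, carries O6, with a formal negative charge. The other reactant, `O=C1C=CC(=O)[CH:8]=[C:4]1F`, is a fluorinated para-benzoquinone, a six-membered ring with two carbonyl groups opposite each other and two ring double bonds. The reacting double bond lies between C8 and C4. C4 bears the fluorine and C8 a hydrogen, and each of these two atoms is bonded to a carbonyl carbon. The remaining ring double bond joins two unlabelled carbons, each with its hydrogen. At the transition state, C3, N1, O6, C4 and C8 make up a ring of five atoms.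

In the product, `O=C1C=CC(=O)[C@H:8]2[C:3](Cl)=[N:1][O:6][C@@:4]12F`, a five-membered isoxazoline ring runs C8, C3, N1, O6, C4 and back to C8, and it shares the edge between C8 and C4 with the six-membered ring. The chlorine stays on C3, which is now doubly bonded to N1. The fluorine stays on C4, which holds O6, C8 and its carbonyl neighbour as well. C8 keeps its hydrogen and is bonded to C3, C4 and its own carbonyl neighbour. Both carbonyl groups and the remaining ring double bond are carried over unchanged, and C4 and C8 are drawn with a defined configuration.

For this reaction's class there is a card, counted over 54 reactions that we computed ourselves; as drawn, each is a 1,3-dipolar cycloaddition of a nitrile oxide to an alkene, and each has a path that joins its two ends; all of them pair a nitrile oxide with a doubly activated cyclic alkene. A barrier counts from the separated molecules; all energies are electronic, at ωB97M-V/def2-TZVP//B3LYP-D3(BJ)/def2-SVP in the gas phase. From 5.1 kcal/mol to 12.6 kcal/mol run the middle eight tenths of the card's barriers; the median of all is 7.4 kcal/mol. The card's test on itself: each member is left out in turn and given the median of the others; the mean absolute error is 2.3 kcal/mol, and 56% of the estimates lie within two kcal/mol. Left out in its turn, this reaction is given 7.5 kcal/mol. Computed for this reaction itself, the barrier is 6.8 kcal/mol. Against the card's middle eight tenths this barrier lies inside the span. The estimate is 0.7 kcal/mol too high; this miss is smaller than the card's mean error, 2.3 kcal/mol. At the saddle point, C3-C8 measures 2.11 Å to 2.24 Å in eight of ten of the card's reactions, 2.16 Å by the card's estimate and 2.22 Å in the calculation; O6-C4 measures 2.20 Å to 2.38 Å in eight of ten of the card's reactions, 2.29 Å by the card's estimate and 2.37 Å in the calculation. As judged by how far its bonds have changed, the saddle point is early.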